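Which carbon of the alkyne `Cl[C:2]#[CH:1]` bonds to the carbon of `Clc1ccc(/[CH:9]=[S+:7]/[O-:3])cc1`, and which one bonds to its oxygen?

The sulfur compound is a chain of three atoms: C9, S7 and O3. C9 carries a hydrogen and the chlorophenyl ring and is double-bonded to S7, while S7 holds a positive formal charge and O3 a negative one. The alkyne brings a triple bond between C2, which carries the chlorine, and C1, which carries the hydrogen. The two ends of the chain are C9 and O3. Each end can take one alkyne carbon, and a ring of five atoms then closes, with S7 in it. Two orientations exist, and they differ in the pair of bonds that they make. On the substituted carbon at carbon path, C9-C2 and O3-C1 form, as in `Clc1ccc(/[CH:9]=[S+:7]/[O-:3])cc1.Cl[C:2]#[CH:1]>>Clc1ccc([C@H:9]2[S:7][O:3][CH:1]=[C:2]2Cl)cc1`, and the product is `Cl[C:2]1=[CH:1][O:3][S:7][C@@H:9]1c1ccc(Cl)cc1`. On the substituted carbon at oxygen path, C9-C1 and O3-C2 form, as in `Clc1ccc(/[CH:9]=[S+:7]/[O-:3])cc1.Cl[C:2]#[CH:1]>>Clc1ccc([C@H:9]2[S:7][O:3][C:2](Cl)=[CH:1]2)cc1`, and the product is `Cl[C:2]1=[CH:1][C@@H:9](c2ccc(Cl)cc2)[S:7][O:3]1`. The ring carbon with the chlorine is bound to C9 in the one product and to O3 in the other. In both products C9-S7 drops to a single bond, S7 stands between C9 and O3, and C1 and C2 are joined by a ring double bond. No atom is lost and no hydrogen moves: each product holds every atom of both partners, and the two products are isomers.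

Three questions stand open. How high is the barrier of each orientation? Do the two forming bonds of a path keep pace with each other at the transition state? And how is charge spread over O3 and the two alkyne carbons there?

Both transition states contain a ring of five reacting atoms. Bond orders are Wiberg bond orders in the IAO basis and charges are IAO charges, at B3LYP-D3(BJ)/def2-SVP. The position of these saddle points along the two paths comes next: the transition state is early in both paths. Set side by side, the two paths are about the same in the mean share of their change in bond order that the two forming bonds have made and the charge on C9, all at the transition state.

Now the energies of the two orientations. Energies are given in electronic energy at ωB97M-V/def2-TZVP//B3LYP-D3(BJ)/def2-SVP in the gas phase, unless something else is named, and a barrier is counted from the separated molecules. From the calculation, the barrier in electronic energy above the separated molecules at ωB97M-V/def2-TZVP//B3LYP-D3(BJ)/def2-SVP in the gas phase on the substituted carbon at carbon path, 19.7 kcal/mol, and that on the substituted carbon at oxygen path, 19.4 kcal/mol, are about the same. The barrier in electronic energy above the separated molecules at ωB97M-V/def2-TZVP//B3LYP-D3(BJ)/def2-SVP in the gas phase of the substituted carbon at oxygen path and that of the substituted carbon at carbon path lie 0.3 kcal/mol apart, which counts as about the same. On this pair of barriers, the substituted carbon at oxygen path and the substituted carbon at carbon path lie too close to name a winner. Turning to the closed rings, the reaction energy in electronic energy between the separate, relaxed molecules of the two sides at ωB97M-V/def2-TZVP//B3LYP-D3(BJ)/def2-SVP in the gas phase on the substituted carbon at carbon path, -56.8 kcal/mol, and that on the substituted carbon at oxygen path, -57.7 kcal/mol, are about the same.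

What sets the two transition states apart? The pair of forming bonds is the place to look. The synchronicity at the transition state of the substituted carbon at oxygen path, 0.85, is smaller than that at the transition state of the substituted carbon at carbon path, 0.98. Bond by bond, at the transition state of the substituted carbon at carbon path, C9-C2 and O3-C1 are about equally far along.

C2 holds the chlorine on both paths, and the two alkyne carbons exchange their partners between the orientations. What charge do O3 and these carbons carry at each transition state? On the substituted carbon at carbon path, the optimised structure has O3 with a charge of -0.68 e at the transition state of the substituted carbon at carbon path, C2 with a charge of -0.16 e and C1 with a charge of -0.13 e. On the substituted carbon at oxygen path, the optimised structure has O3 with a charge of -0.70 e at the transition state of the substituted carbon at oxygen path, C1 with a charge of -0.27 e and C2 with a charge of -0.04 e.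

A second pair of barriers comes from the method that supplied the geometries: the barrier in electronic energy above the separated molecules at B3LYP-D3(BJ)/def2-SVP in the gas phase on the substituted carbon at carbon path, 9.9 kcal/mol, is lower than that on the substituted carbon at oxygen path, 11.0 kcal/mol.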